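Look at this reaction with me: `COC(=O)[C:9](C)=[N+:3]=[N-:7].CCC[C:2]#[C:8]C>>CCC[C:2]1=[C:8](C)[N:7]=[N:3][C@:9]1(C)C(=O)OC`. The forecaster thought that the diazo compound would act as the dipole and that its carbon end and its terminal nitrogen would add across the triple bond. The step drawn here, read from left to right, is a 1,3-dipolar cycloaddition of a diazo compound to an alkyne. Partner A is `COC(=O)[C:9](C)=[N+:3]=[N-:7]`, which bears N3, N7 and C9, and partner B is `C[C:8]#[C:2]CCC`, which bears C2 and C8.

What can you read off the drawing? On partner A, C9 carries a methyl group and an ester group, and it is joined to N3, which in turn is joined to N7 at the end of the chain. On partner B, C2 and C8 share the triple bond; C2 carries a propyl chain and C8 a methyl group. Which bonds must form? C9-C2 and N7-C8, and with them a ring of five atoms closes: C9, N3, N7, C8 and C2. In the product C2 and C8 share a double bond, N3 and N7 share a double bond, C9-N3 has dropped from a double to a single bond, and C9 keeps its methyl group and its ester group.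

So how high a barrier would you write down? Follow the forecaster here. The forecaster reasoned that the ester group would pull the frontier orbitals of the diazo compound down. It expected that to suit an electron-rich partner, and it judged an alkyne with only alkyl groups to be workable but unactivated. The forecaster expected the methyl group on C9 and the groups on both alkyne carbons to raise the barrier somewhat. The forecaster judged internal alkynes with only alkyl groups to be sluggish partners for diazo esters, so it guessed a figure for the barrier above the complex of the two partners.

And the geometry? The forecaster reasoned that the carbon end of the diazo compound was the more nucleophilic end. It expected C9 to reach C2 with the more advanced bond, while N7 should close onto C8 with a bond that trailed behind. Both forming bonds should still be long at the transition state, and the alkyne should still keep its triple-bond character there, so the forecaster judged the transition state to lie on the early side.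

Now let the calculation speak. The setting, unless another is named: free energy (low modes after Grimme, 1 M), ωB97M-V/def2-TZVP//B3LYP-D3(BJ)/def2-SVP, the gas phase, with a barrier measured from the complex of the two partners. The path runs in one stage, and the transition state has a single imaginary frequency of 447i cm-1.

Take the carbon-carbon bond now. The optimised structure has C9-C2 measuring 2.29 Å at the transition state; the forecast of 2.22 Å for C9-C2 came out 0.07 Å too short, which counts as a hit. What about the nitrogen-carbon bond? Here the structure has N7-C8 measuring 2.20 Å. The forecast of 2.55 Å for N7-C8 came out 0.35 Å too long. For scale, the ring in the product has C9-C2 measuring 1.51 Å at the product end of the path and N7-C8 measuring 1.43 Å.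

Next, bond orders. By bond order is meant the Wiberg bond order in the IAO basis, by charge the IAO charge, at B3LYP-D3(BJ)/def2-SVP. How far have the new bonds come? The bond order of C9-C2 at the transition state, 0.28, and that of N7-C8, 0.30, are about the same. In the same structure the bonds of the old framework appear too: C9-N3 with a bond order of 1.23 at the transition state, C2-C8 with a bond order of 2.45 and N3-N7 with a bond order of 2.28. On average the two forming bonds stand at 28% of their change in bond order. The blind forecast that the transition state would be early holds: the transition state is early.

Has charge moved between the partners? Partner A has given up 0.03 e of charge at the transition state, and partner B has taken up 0.03 e of charge at the transition state. Now set the frontier orbitals of the two partners side by side: the gap from the HOMO of partner A to the LUMO of partner B at B3LYP-D3(BJ)/def2-SVP, 7.6 eV, is larger than the gap from the HOMO of partner B to the LUMO of partner A at B3LYP-D3(BJ)/def2-SVP, 4.9 eV.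

What does the shape cost? The electronic distortion energy of partner B at B3LYP-D3(BJ)/def2-SVP in the gas phase, 13.1 kcal/mol, is smaller than that of partner A, 21.1 kcal/mol. The 21.1 kcal/mol of electronic energy to distort partner A, the 13.1 kcal/mol of electronic energy to distort partner B and the electronic interaction energy of -19.6 kcal/mol between them add up to the barrier of 14.6 kcal/mol in electronic energy above the separated molecules at B3LYP-D3(BJ)/def2-SVP in the gas phase.

Back in free energy, the step as a whole has a reaction energy of -36.8 kcal/mol at ωB97M-V/def2-TZVP//B3LYP-D3(BJ)/def2-SVP in the gas phase, in free energy (low modes after Grimme, 1 M), between the minima at the two ends of the path. How high is the climb? The calculation gives a 27.4 kcal/mol barrier at ωB97M-V/def2-TZVP//B3LYP-D3(BJ)/def2-SVP in the gas phase, in free energy (low modes after Grimme, 1 M), above the complex of the two partners. The blind forecast of 23.5 kcal/mol for the barrier in free energy (low modes after Grimme, 1 M) above the complex of the two partners at ωB97M-V/def2-TZVP//B3LYP-D3(BJ)/def2-SVP in the gas phase came out 3.9 kcal/mol too low.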